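Exam question: for the step `FC(F)(F)[C:1](=[O:6])[CH-:4][N+:7]#[C:3]c1ccco1>>FC(F)(F)[c:1]1[o:6][c:3](-c2ccco2)[n:7][cH:4]1`, what does "the barrier" mean, given that one saddle point can be quoted as several numbers, all of them correct?

C3-O6 is the one bond that has to form. No bond is marked to break, and no atom leaves; the remainder is a reshuffling of multiple bonds. C1-O6, a double bond in the reactant, drops to a single bond. C4-C1, a single bond as drawn, rises to a double bond. C3-N7, drawn triple, ends as the carbon-nitrogen double bond of the ring. The reactant carries a negative formal charge on C4 and a positive one on N7; the product carries neither. C1 bears the trifluoromethyl group and C3 the furan ring, and both groups stay on those atoms. O6 and C3 are the two ends of an open chain that runs through C1, C4 and N7. The oxazole in the product is a five-membered ring.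

As drawn, from left to right, this step is a ring closure of a C-acyl nitrile ylide to an oxazole.

Four questions are open. How high does the saddle point stand? From which point is that height counted? How far does the figure move when the same structures go to other levels? And where does the step lead?

For the answers, unless something else is named, an energy here is an electronic energy at ωB97M-V/def2-TZVP on geometries from B3LYP-D3(BJ)/def2-SVP in the gas phase and a barrier is counted from the reactant at its lowest located minimum. In the calculation, the step then faces a barrier that comes to 0.3 kcal/mol in electronic energy above the reactant at its lowest located minimum at ωB97M-V/def2-TZVP//B3LYP-D3(BJ)/def2-SVP in the gas phase.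

The next question is the starting point of the count. The reactant here is one molecule. The path itself has a reactant end, and the minimum there is a starting point of its own. Here the step has a barrier that comes to 0.3 kcal/mol in electronic energy above the minimum at the reactant end of the path at ωB97M-V/def2-TZVP//B3LYP-D3(BJ)/def2-SVP in the gas phase.

A quoted barrier also carries the level of theory with it. Now the structures stay as they are and the method for the energy changes. Keeping the structures of the saddle point and of the minima on both sides as B3LYP-D3(BJ)/def2-SVP gave them, the barrier in electronic energy above the reactant at its lowest located minimum in the gas phase is 1.7 kcal/mol at B3LYP-D3(BJ)/def2-SVP, 1.8 kcal/mol at B3LYP/6-31G(d), 2.0 kcal/mol at M06-2X/def2-TZVP, 1.3 kcal/mol at ωB97X-D/6-311+G(d,p) and 0.3 kcal/mol at ωB97M-V/def2-TZVP.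

Each value can be set against the one from the level that supplied the geometries, and three such comparisons come next. In the first comparison, from B3LYP-D3(BJ)/def2-SVP to B3LYP/6-31G(d)//B3LYP-D3(BJ)/def2-SVP the barrier, counted from the reactant at its lowest located minimum, moves by 0.1 kcal/mol: the two values count as about the same; both barriers are in electronic energy in the gas phase. In the second comparison, from B3LYP-D3(BJ)/def2-SVP to M06-2X/def2-TZVP//B3LYP-D3(BJ)/def2-SVP the barrier, counted from the reactant at its lowest located minimum, moves by 0.3 kcal/mol: the two values count as about the same; both barriers are in electronic energy in the gas phase. In the third comparison, from B3LYP-D3(BJ)/def2-SVP to ωB97X-D/6-311+G(d,p)//B3LYP-D3(BJ)/def2-SVP the barrier, counted from the reactant at its lowest located minimum, moves by 0.4 kcal/mol: the two values count as about the same; both barriers are in electronic energy in the gas phase.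

What remains is where the step leads: from the open chain with its two formal charges to the oxazole with none. The step has a -36.7 kcal/mol reaction energy in electronic energy between the minima at the two ends of the path at B3LYP-D3(BJ)/def2-SVP in the gas phase. The path shows a -45.5 kcal/mol reaction energy in electronic energy between the minima at the two ends of the path at ωB97M-V/def2-TZVP//B3LYP-D3(BJ)/def2-SVP in the gas phase.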